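`N#Cc1ccc([C:8]2=[C:6](C(F)(F)F)[CH2:7][O:4][C:9](=O)[CH2:1]2)cc1`

Start with the ring as drawn. C8 carries an aryl ring with a cyano group para to the point of attachment, and its neighbour C6 carries a trifluoromethyl group. C8 and C6 share the ring's double bond. C7 is a methylene group between C6 and the ring oxygen O4, and C1 is a methylene group between C8 and the ester carbon C9, which also holds the carbonyl oxygen. That makes a six-membered lactone. The step as drawn is `N#Cc1ccc([C:8]2=[C:6](C(F)(F)F)[CH2:7][O:4][C:9](=O)[CH2:1]2)cc1>>N#Cc1ccc([C:8]([C:6](C(F)(F)F)=[CH2:7])=[CH2:1])cc1.O=[C:9]=[O:4]`.

As drawn, from left to right, this step is a retro-hetero-Diels-Alder loss of carbon dioxide from a 3,6-dihydro-2-pyranone to a diene.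

Two bonds break: C1-C9 and C7-O4. C1-C8 rises to a double bond and C6-C7 rises to a double bond, while C8-C6 drops to a single bond. O4-C9 rises to a double bond, and the C9 unit leaves as carbon dioxide.

From these structures the forecaster expected one cyclic shift of electrons, with no charged or radical intermediate on the way. It reasoned that loss of carbon dioxide from a ring like this should need strong heating. The forecaster expected conjugation from the aryl group on C8 to ease the barrier relative to an unsubstituted ring. For the overall energy, the forecaster judged carbon dioxide a very stable product. It reasoned that swapping two ring bonds for two pi bonds should still cost energy, and that the cyclic ester would give up its own stabilisation. The forecaster expected the trifluoromethyl group to twist the diene and the aryl ring out of a common plane, so that the product would lose conjugation. It concluded that the electronic energy change would be uphill.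

So how high is the climb? Barriers are counted from the reactant at its lowest located minimum; unless something else is named they are given in electronic energy, in the gas phase, at ωB97M-V/def2-TZVP//B3LYP-D3(BJ)/def2-SVP. The calculation gives a barrier of 44.2 kcal/mol in electronic energy above the reactant at its lowest located minimum at ωB97M-V/def2-TZVP//B3LYP-D3(BJ)/def2-SVP in the gas phase. The blind forecast of 37.0 kcal/mol for the barrier in electronic energy above the reactant at its lowest located minimum at ωB97M-V/def2-TZVP//B3LYP-D3(BJ)/def2-SVP in the gas phase was 7.2 kcal/mol too low.

The reactant end of the path is a starting point of its own, with a barrier of 43.8 kcal/mol in electronic energy above the minimum at the reactant end of the path at ωB97M-V/def2-TZVP//B3LYP-D3(BJ)/def2-SVP in the gas phase.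

Now keep the structures and change the method. On the geometries optimised at B3LYP-D3(BJ)/def2-SVP, the saddle point's and those of the minima on both sides, the barrier in electronic energy above the reactant at its lowest located minimum in the gas phase comes to 38.4 kcal/mol at B3LYP-D3(BJ)/def2-SVP, 44.7 kcal/mol at M06-2X/6-311+G(d,p), 42.6 kcal/mol at ωB97X-D/6-311+G(d,p), 46.4 kcal/mol at ωB97X-D/def2-SVP and 44.2 kcal/mol at ωB97M-V/def2-TZVP. The method that produced the geometries makes a handy yardstick for the others, so take the shifts one at a time. Going from B3LYP-D3(BJ)/def2-SVP to M06-2X/6-311+G(d,p)//B3LYP-D3(BJ)/def2-SVP, in electronic energy in the gas phase, raises the barrier, counted from the reactant at its lowest located minimum, by 6.3 kcal/mol. Next, going from B3LYP-D3(BJ)/def2-SVP to ωB97X-D/6-311+G(d,p)//B3LYP-D3(BJ)/def2-SVP, in electronic energy in the gas phase, raises the barrier, counted from the reactant at its lowest located minimum, by 4.2 kcal/mol. And for the remaining method, going from B3LYP-D3(BJ)/def2-SVP to ωB97X-D/def2-SVP//B3LYP-D3(BJ)/def2-SVP, in electronic energy in the gas phase, raises the barrier, counted from the reactant at its lowest located minimum, by 8.0 kcal/mol.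

That leaves the far side of the barrier. The step ends with a -3.3 kcal/mol reaction energy in electronic energy between the minima at the two ends of the path at ωB97M-V/def2-TZVP//B3LYP-D3(BJ)/def2-SVP in the gas phase. The same path shows a -3.4 kcal/mol reaction energy in electronic energy between the minima at the two ends of the path at B3LYP-D3(BJ)/def2-SVP in the gas phase. The molecules show a 0.4 kcal/mol reaction energy in electronic energy between the separate, relaxed molecules of the two sides at ωB97M-V/def2-TZVP//B3LYP-D3(BJ)/def2-SVP in the gas phase. The blind forecast of 6.0 kcal/mol for the reaction energy in electronic energy between the separate, relaxed molecules of the two sides at ωB97M-V/def2-TZVP//B3LYP-D3(BJ)/def2-SVP in the gas phase was 5.6 kcal/mol too high.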